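`O=[c:3]1[o:2][c:8](-c2ccc(Cl)cc2)[n:1][s:4]1>>O=[C:3]=[O:2].Clc1ccc([C:8]#[N+:1][S-:4])cc1`

`O=[c:3]1[o:2][c:8](-c2ccncc2)[n:1][s:4]1>>O=[C:3]=[O:2].c1cc([C:8]#[N+:1][S-:4])ccn1`

Read from left to right, both reactions drawn here are of one class: each is a loss of carbon dioxide from a 1,3,4-oxathiazol-2-one to a nitrile sulfide.

The 4-chlorophenyl member and the 4-pyridyl member share one five-membered ring, made of two carbons, one oxygen, one nitrogen and one sulfur. C3 carries the exocyclic carbonyl oxygen and is bonded to O2 and S4 within the ring; O2 is bonded to C8, C8 to N1, and N1 to S4. In both reactions the ring opens at two places: C8-O2 breaks and S4-C3 breaks. No bond forms between atoms that are apart in the reactant. C3-O2 rises to a double bond, and C8-N1 rises to a triple bond.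

The one group that is changed stands directly on C8, an atom that loses its bond to O2. In the 4-chlorophenyl member it is a benzene ring with chlorine on the carbon opposite the point of attachment to C8. In the 4-pyridyl member it is a pyridine ring, attached through carbon, with its ring nitrogen at that opposite position.

C3, O2 and the exocyclic oxygen leave as carbon dioxide, the same molecule from both reactions. C8, N1 and S4 remain as a nitrile sulfide, with a positive formal charge on N1 and a negative one on S4, and the changed group stays on C8.

The geometries come from the gas phase for both media; the numbers compared are electronic energies at B3LYP-D3(BJ)/def2-SVP; both members' barriers are counted from the reactant at its lowest located minimum; no lower barrier is named where the two lie within 1.0 kcal/mol. The 4-chlorophenyl member comes to a barrier of 34.2 kcal/mol in the gas phase, the 4-pyridyl member to one of 34.8 kcal/mol: the two lie 0.6 kcal/mol apart, too close to call. For the 4-chlorophenyl member the barrier in a conductor-like polarizable continuum model of acetonitrile is 33.1 kcal/mol, for the 4-pyridyl member it is 34.3 kcal/mol; the gap is 1.2 kcal/mol, and the lower barrier is the 4-chlorophenyl member's. Going from the gas phase to the conductor-like model of acetonitrile, the barrier of the 4-chlorophenyl member moves by -1.1 kcal/mol, that of the 4-pyridyl member by -0.5 kcal/mol; the 4-pyridyl member's barrier less the 4-chlorophenyl member's makes a gap of +0.6 kcal/mol before the change and of +1.2 kcal/mol after, a move of 0.6 kcal/mol. Among 189 counted pairs that 157 reactions of the class form, the sizes of the moves have these medians: 1.1 kcal/mol for a barrier, 0.5 kcal/mol for a gap; for eight of ten gaps the move is 1.3 kcal/mol or less; the order that is called in the gas phase, in 73 pairs, stands in the conductor-like model of acetonitrile in 51, is turned round in none and is too close to call in 22; this pair is one of those counted. With a further pair of the class in view, the estimate of the gap in the conductor-like model of acetonitrile is the gap in the gas phase, to within 1.3 kcal/mol in eight cases of ten; a single barrier is another matter: its median move, 1.1 kcal/mol, is at least twice the gap's, 0.5 kcal/mol; how true the continuum model is lies outside these numbers. Worked on this pair: a move of 0.6 kcal/mol, within the 1.3 kcal/mol that eight of ten keep; the order of the two is too close to call in the gas phase and called in the conductor-like model of acetonitrile, with the 4-chlorophenyl member the lower.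

How often such an estimate holds was counted on some computed cases of the class; for further cases it may hold less often.

The gas-phase barriers are better taken from ωB97M-V/def2-TZVP, which on the same geometries gives 42.0 kcal/mol for the 4-chlorophenyl member and 43.1 kcal/mol for the 4-pyridyl member.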